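Which bonds have to be made, and which have to change, in `O=[C:8]=[CH2:3].CC=[C:9]=[O:4]>>C/C=[C:9]1/[CH2:3][C:8](=O)[O:4]1`? C3-C9 and C8-O4 are the two new bonds. C3-C8 drops to a single bond, and C9-O4 drops to a single bond. Nothing is cut outright: the atoms of each ketene stay bonded to one another in the product.

As drawn, from left to right, this step is a [2+2] cycloaddition of two ketenes to a 4-alkylidene beta-lactone (the diketene type).

What are the two molecules? `[CH2:3]=[C:8]=O` is the parent ketene and carries no substituent. Its methylene end, C3, is double-bonded to the central carbon C8, and C8 carries a terminal oxygen by another double bond. `CC=[C:9]=[O:4]` is methylketene. Its central carbon is C9, its oxygen is O4, and the carbon at its other end bears a methyl group and one hydrogen.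

Which atoms of each ketene take part? The parent ketene brings both of its carbons, C3 and C8. Methylketene brings its central carbon C9 and its oxygen O4. Each new bond joins an atom of one ketene to an atom of the other: C3 to C9, and C8 to O4. The terminal oxygen on C8 and the carbon that bears the methyl group take on no new bond.

What does the product look like? `C/C=[C:9]1/[CH2:3][C:8](=O)[O:4]1` has a four-membered ring. Going round that ring one meets C9, C3, C8 and O4, and then C9 again.

What sits on the reacting atoms? C3 bears two hydrogens in the ketene and in the product, and in the ring it stands as a methylene group between C9 and C8. C8 keeps its double bond to the oxygen outside the ring, so C8 and O4 form the ester group of the lactone. C9 keeps its double bond to the carbon that bears the methyl group, and this is the alkylidene group on the ring. O4 carries no substituent and is bonded to C8 and C9. The methyl group is the one substituent of the step: it stands next to C9, one carbon away, and C3 and C8 have none.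

A bond's progress is the share made of its change in Wiberg bond order from end to end of the path; the energies, electronic, in the gas phase, at B3LYP-D3(BJ)/def2-SVP, count from the complex of the two partners. The step has a barrier of 22.9 kcal/mol and a reaction energy of -26.8 kcal/mol. The saddle point in numbers: C3-C9 1.63 Å (bond order 0.74) and C8-O4 2.41 Å (bond order 0.16). On the mean the two forming bonds have come 45% of their way at the saddle point; the 251 steps of its class computed alike show a median of 33%, eight of ten between 26% and 44%: this step lies at the upper edge of that span. These steps split at their median reaction energy, -30.8 kcal/mol: the more downhill half has its saddle points at a median of 28%, the other half at 39%: in this class the bonds have come less far at the saddle points of the more downhill steps; this step is of the less downhill half. Its class beside two others computed alike, in the order of their median reaction energies; each gives that median and the median of how far the bonds have come at the saddle points: 57 steps of the kind a 1,3-dipolar cycloaddition of an azomethine imine to an alkyne: -58.7 kcal/mol, 24%; this step's own class, 251 steps: -30.8 kcal/mol, 33%; 128 steps of the kind a loss of dihydrogen from a five-membered ring (a 1,4-elimination across the ring): +10.1 kcal/mol, 47%. Of every 100 steps of this step's class 97 have the bond in C3-C9's place further along at the saddle point, 0 the one in C8-O4's place, and in 3 the two are level or no call can be made; in this step C3-C9 is the further along.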